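Note to self, bonds to make and break, read off `O=[C:2]=[O:9].[H]/N=[C:1](/C=C)[OH:8]>>[H]/N=[C:1](/C=C)[O:9][C:2](=O)[OH:8]`: C2-O8 and C1-O9 form, C1-O8 breaks. C2-O9 drops to a single bond. In the reactant pair, C1 carries O8 with its hydrogen, the nitrogen with its hydrogen and the vinyl group, and C2 sits between its two oxygens. In the product, O9 bridges C1 and C2, and O8, still with its hydrogen, stands on C2. So the hydrogen stays on O8, and O9 takes the place of O8 on C1 without leaving C2.

At the saddle point the reacting atoms form a ring of four atoms: C1, O8, C2 and O9. The saddle point and the minima on both sides were optimised at B3LYP-D3(BJ)/def2-SVP. Every other level here is a single point on those structures.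

Open points: how high is the barrier to this exchange at the level that found the saddle point? What does the dispersion term contribute there? And what number comes out at each other level?

One convention for these notes: energies are given in electronic energy at B3LYP-D3(BJ)/def2-SVP in the gas phase, unless something else is named, and a barrier is counted from the separated molecules. For the level that found the saddle point, the calculation gives a 54.6 kcal/mol barrier in electronic energy above the separated molecules at B3LYP-D3(BJ)/def2-SVP in the gas phase. Next comes the version with the dispersion term left out, with a 58.4 kcal/mol barrier in electronic energy above the separated molecules at B3LYP/def2-SVP//B3LYP-D3(BJ)/def2-SVP in the gas phase. At B3LYP-D3(BJ)/def2-SVP, in electronic energy, the D3(BJ) dispersion term lowers the barrier, counted from the separated molecules, by 3.8 kcal/mol. The last single point swaps functional and basis set in one go, and it comes to a 58.5 kcal/mol barrier in electronic energy above the separated molecules at ωB97M-V/def2-TZVP//B3LYP-D3(BJ)/def2-SVP in the gas phase. Set against B3LYP-D3(BJ)/def2-SVP, ωB97M-V/def2-TZVP//B3LYP-D3(BJ)/def2-SVP raises the barrier, counted from the separated molecules, by 3.9 kcal/mol, both in electronic energy in the gas phase.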